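`C[C@@H:3](c1ccc([N+](=O)[O-])cc1)[CH2:5][O:6][CH:1]=[O:9]`

A: The ring of six reacting atoms runs from H3 through C3, C5, O6, C1 and O9 and back to H3, in this reaction: `C[C@@H:3](c1ccc([N+](=O)[O-])cc1)[CH2:5][O:6][CH:1]=[O:9]>>C[C:3](c1ccc([N+](=O)[O-])cc1)=[CH2:5].[O:6]=[CH:1][OH:9]`.

B: Give me the class as drawn.

A: As drawn, from left to right, this step is an ester pyrolysis (syn elimination of an acid from a carboxylic or carbonic ester).

B: Then read the atoms off the left side.

A: C3 carries a methyl group, a benzene ring with a nitro group opposite the point of attachment, H3 and C5. That makes four different groups on C3. C5 is a methylene group joined to O6. O6 is joined to C1, and C1 carries one hydrogen and a double bond to O9. O9 is the atom that receives H3, and it belongs to the same ester group as O6.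

B: Now the right side.

A: Two molecules stand there. C3 and C5 belong to `[CH2:5]=[C:3](C)c1ccc([N+](=O)[O-])cc1`, and O6, C1, O9 and H3 belong to `[O:6]=[CH:1][OH:9]`. H3 passes from C3 to O9. O6 stays on C1 and parts from C5.

B: Go through the drawn changes bond by bond.

A: H3-C3 and C5-O6 break, and H3-O9 forms. C3-C5 rises to a double bond, O6-C1 rises to a double bond, and C1-O9 drops to a single bond. The benzene ring and the nitro group hold no bond that changes as drawn.

B: Fix the conventions for the path.

A: The setting, unless another is named: electronic energy, B3LYP-D3(BJ)/def2-SVP, the gas phase, with a barrier measured from the minimum at the reactant end of the path. By bond order is meant the Wiberg bond order in the IAO basis, by charge the IAO charge.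

B: Then take us along the path from the reactant end.

A: Watch H3-O9, H3-C3 and C5-O6 on the climb: 26% into the stretch of the path in which the bonds change, the electronic energy at B3LYP-D3(BJ)/def2-SVP in the gas phase stands at 19.3 kcal/mol above the minimum at the reactant end of the path; H3-O9 is 1.71 Å long (bond order 0.07), H3-C3 is 1.09 Å long (0.81), C5-O6 is 1.48 Å long (0.89).

B: Where does the transition state lie?

A: The transition state lies at 67% of the stretch of the path in which the bonds change.

B: How high does it stand?

A: The climb comes out as a 45.9 kcal/mol barrier in electronic energy above the minimum at the reactant end of the path at B3LYP-D3(BJ)/def2-SVP in the gas phase. Beside it stands a 51.1 kcal/mol barrier in electronic energy above the minimum at the reactant end of the path at ωB97M-V/def2-TZVP//B3LYP-D3(BJ)/def2-SVP in the gas phase.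

B: How far have the bond changes come there?

A: Judged by how far the bond changes have come at the transition state, 53% on average (under 40% early, over 60% late), the transition state is central; the per cent of the stretch says where it lies on the way, which is another measure. Along the path the bonds change in one stage.

B: What do H3-O9, H3-C3 and C5-O6 look like beyond the transition state?

A: 96% into the stretch of the path in which the bonds change, the electronic energy at B3LYP-D3(BJ)/def2-SVP in the gas phase stands at 27.0 kcal/mol above the minimum at the reactant end of the path; H3-O9 is 0.98 Å long (bond order 0.76), H3-C3 is 1.82 Å long (0.06), C5-O6 is 2.17 Å long (0.10). The path goes on beyond the point at 96% of that stretch: the energy there is still 19.4 kcal/mol above the minimum at the product end of the path. The calculation gives a 7.6 kcal/mol reaction energy in electronic energy between the minima at the two ends of the path at B3LYP-D3(BJ)/def2-SVP in the gas phase.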